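Read the reactant `C/[C:3](N)=[N:5]/[CH:4](C)[N:6](C)C` as drawn. C3 carries a methyl group and an amino group and is double-bonded to N5. N5 is singly bonded to C4, and C4 holds a hydrogen, a methyl group and the dimethylamino nitrogen N6. In the product `C[C:3](N)(/[N:5]=[CH:4]/C)[N:6](C)C` the dimethylamino group sits on C3, next to the methyl and amino groups that were already there, and C4 is left with its hydrogen and its methyl group.

Setting the two drawings side by side gives the bookkeeping. N6-C3 forms. C4-N6 breaks. C3-N5 drops to a single bond, and C4-N5 rises to a double bond. The four reacting atoms C3, N5, C4 and N6 make up a ring of four atoms at the saddle point, with N6 held between the two carbons.

What does that ring look like in numbers? How long are the two bonds to N6 there? The calculated geometry shows that C4-N6 at the transition state, 1.80 Å, is longer than N6-C3, 1.67 Å.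

Lengths alone do not say how far each bond has changed, and for that a common scale is needed: bond orders are Wiberg bond orders in the IAO basis and charges are IAO charges, at B3LYP-D3(BJ)/def2-SVP on the data set's geometries. Which of the two bonds to N6 has come further? On this scale, at the transition state, N6-C3 is further along than C4-N6. In shares of the change, N6-C3 has made 77% of its change in bond order at the transition state, and C4-N6 has made 40% of its change in bond order. What of the two bonds to N5 that swap their double-bond character? The calculation gives C3-N5 with a bond order of 1.09 and C4-N5 with a bond order of 1.29. Where does the saddle point stand between the two sides? By the bond orders, the transition state is central.

Now the cost of handing an amino group across a ring of four atoms. A word on the convention comes before any energy: barriers are counted from the reactant as the data set optimised it on its own; unless something else is named they are given in electronic energy, in the gas phase, at B3LYP-D3/TZVP. The energies are the RGD1 data set's own, at B3LYP-D3/TZVP; the set assigned the saddle point to this reaction with a trained classifier and reports no path followed from it at a DFT level; bond orders and charges are ours, at B3LYP-D3(BJ)/def2-SVP on the data set's geometries. How high is the climb? The calculation gives a barrier of 60.1 kcal/mol in electronic energy at B3LYP-D3/TZVP in the gas phase (above the reactant as the data set optimised it on its own). How do the two sides compare? For that the calculation gives a reaction energy of 13.0 kcal/mol in electronic energy at B3LYP-D3/TZVP in the gas phase (between the molecules of the two sides, each as the data set optimised it on its own). And the way back, with the dimethylamino group returned to C4? Here the calculation gives a reverse barrier of 47.1 kcal/mol in electronic energy at B3LYP-D3/TZVP in the gas phase (above the product as the data set optimised it on its own).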